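On the left of `c1c(Cl)ccc(c1)[C@](c1sc(NC(C(C)C)=O)nc1)(c1cccnc1)[OH:5].O=[C:3](C)[n+:9]1ccc(N(C)C)cc1.CC(=O)[O-:2]>>CC(C)C(=O)Nc1ncc(s1)[C@]([O:5][C:3](=O)C)(c1cccnc1)c1ccc(cc1)Cl.[OH:2]C(=O)C.c1(cc[n:9]cc1)N(C)C`, O5 is the hydroxyl oxygen of the substrate and bears H5. The carbon that holds O5 carries three rings, a chlorophenyl ring, a pyridine ring and a thiazole ring, and it bears no hydrogen. The thiazole ring in turn holds an amide nitrogen on the carbon between its sulfur and its nitrogen, and the carbonyl carbon of that amide group carries an isopropyl group. In the acetyl dimethylaminopyridinium, C3 is the carbonyl carbon of an acetyl group and is bonded to N9. N9 is the ring nitrogen and carries the formal positive charge, and the dimethylamino group stands on the ring carbon opposite N9. The acetate brings O2, which carries the formal negative charge, on a carbon that also holds a second oxygen and a methyl group. On the right, O5 and C3 belong to an ester group, the former H5 sits on O2 of the carboxylic acid, and N9 is a neutral ring nitrogen. The change drawn is an acyl transfer from an acyl pyridinium ion to an alcohol, with a carboxylate taking the proton. O5-C3 forms and H5-O2 forms, while C3-N9 breaks and O5-H5 breaks. In what follows, the bond orders are Wiberg values, by GFN2-xTB.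

At the saddle point, how close does O5 stand to C3, and what remains of C3-N9? Does C3 carry bonds to both O5 and N9 there? Which of O5 and O2 holds the former H5 at that point? The reactant side has C3-N9 measuring 1.46 Å in the path's first minimum and O5-H5 at 1.02 Å at the start of the path. Around C3, the saddle point shows O5-C3 measuring 1.93 Å at the transition state and C3-N9 at 1.54 Å at the saddle point. The same pair of bonds carries an O5-C3 bond order of 0.38 and a C3-N9 bond order of 0.80. For H5, the optimised structure has O5-H5 at 1.53 Å in the transition structure and H5-O2 at 1.03 Å in the transition state. Its two contacts carry an O5-H5 bond order of 0.15 and an H5-O2 bond order of 0.69. The product side has O5-C3 at 1.34 Å at the path's end and H5-O2 at 1.02 Å at the path's end.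

What does reaching this arrangement cost, and how does the product side compare in energy with the reactant side? Gas-phase electronic energy is meant, counted from the reactant-side minimum; in that minimum the molecules form one complex. The source of the geometries and energies is OrbMol v2, a neural network potential. The potential approximates ωB97M-V/def2-TZVPD. Electronic energies were corrected by a small network trained on similar steps at the potential's target DFT level. The calculation gives this step an activation barrier of 17.4 kcal/mol. Its balance comes out as an energy of reaction of -14.2 kcal/mol from start to end of the path, with the products still together as one complex. The start is one located arrangement of the partners, in one conformer, which need not be the lowest. Electronic energies hold no zero-point energy, and a hydrogen moves in this step. Not drawn is a hydrogen bond at the end, from the former H5 to N9. At the end of this path the pyridine has left the carbon; a shallow tetrahedral adduct on the way is not ruled out at the reference level.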